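The question: how high is the barrier, and what does the transition state look like, when the four-membered ring of `O=[C:6]1[CH2:4][C@@H:5](C(=O)C(F)(F)F)[O:3]1` comes apart into `O=C=O` and `C=CC(=O)C(F)(F)F`?

Seeing the ring, the forecaster reasoned that this would be a concerted retro cycloaddition of a lactone that expels carbon dioxide. The forecaster assumed that the two ring bonds would break unsymmetrically. It expected some charge separation at the transition state, with positive character at C5 and negative character on the departing carboxyl fragment. The barrier should then depend on how well the substituent on C5 would tolerate electron deficiency.

C5 carries a trifluoroacetyl group, a ketone carbonyl with a trifluoromethyl group behind it. The forecaster judged this group to be strongly electron-withdrawing and unable to stabilize positive charge at C5. It reasoned that the group would oppose the heterolytic advance of the carbon-oxygen cleavage and that the transition state would be pushed toward a more synchronous and somewhat tighter geometry. The forecaster expected a barrier raised by this effect relative to a plain or alkyl-substituted lactone. Some conjugation of the ketone carbonyl with the forming C4-C5 double bond might already be felt as C5 rehybridizes, but the forecaster judged it too weak to offset the inductive penalty. It also expected mild repulsion between the carbonyl oxygen and the O3 side of the ring. The forecaster concluded that C5-O3 would be stretched a little more than C4-C6 at the transition state. It concluded that the transition state would be central between reactant and products.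

The drawn structures fix the bookkeeping of the step. C4 is a methylene carbon joined to C5 and C6, and O3 links C5 to the ring carbonyl carbon C6. C4-C6 breaks and C5-O3 breaks. C4-C5 rises to a double bond in the product ketone, and O3-C6 rises to a double bond in the departing carbon dioxide. The exocyclic oxygen stays on C6, so C6 leaves as the central carbon of carbon dioxide.

The transition state connecting the two ends of the path has a single imaginary frequency of 891i cm-1. For the energies, unless something else is named, an energy here is an electronic energy at ωB97M-V/def2-TZVP on geometries from B3LYP-D3(BJ)/def2-SVP in the gas phase, and a barrier is counted from the minimum at the reactant end of the path. The fragmentation carries a reaction energy of -18.4 kcal/mol in electronic energy between the minima at the two ends of the path at ωB97M-V/def2-TZVP//B3LYP-D3(BJ)/def2-SVP in the gas phase. Reaching the transition state from the ring costs a 44.8 kcal/mol barrier in electronic energy above the minimum at the reactant end of the path at ωB97M-V/def2-TZVP//B3LYP-D3(BJ)/def2-SVP in the gas phase. The blind forecast of 44.0 kcal/mol for the barrier in electronic energy above the minimum at the reactant end of the path at ωB97M-V/def2-TZVP//B3LYP-D3(BJ)/def2-SVP in the gas phase came out 0.8 kcal/mol too low, which counts as a hit.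

Next come the two ring bonds that break, beginning with the carbon-carbon one. In the optimised structures C4-C6 goes from a C4-C6 distance of 1.53 Å at the reactant end of the path to a C4-C6 distance of 1.81 Å at the transition state. The forecast of 1.95 Å for C4-C6 came out 0.14 Å too long, which counts as a hit. The carbon-oxygen bond is the other one. Here C5-O3 goes from a C5-O3 distance of 1.46 Å at the reactant end of the path to a C5-O3 distance of 2.10 Å at the transition state. The forecast of 2.10 Å for C5-O3 came out exactly right, which counts as a hit.

For the electronic side of the saddle point, by bond order is meant the Wiberg bond order in the IAO basis, by charge the IAO charge, at B3LYP-D3(BJ)/def2-SVP. The pair of ring bonds that break carries a C4-C6 bond order of 0.52 at the transition state and a C5-O3 bond order of 0.23. The two bonds that end as double bonds carry a C4-C5 bond order of 1.30 and an O3-C6 bond order of 1.45. Turning to the motion across the saddle point, C4-C6 makes up 76% of the stretching of the two breaking bonds in the imaginary mode, and C5-O3 makes up 24% of the stretching of the two breaking bonds in the imaginary mode. Expressed as progress, C4-C6 stands at 44% of its change in bond order at the transition state, and C5-O3 stands at 75% of its change in bond order. C5-O3 is further along than C4-C6 at the transition state. On average the two breaking bonds stand at 60% of their change in bond order at the transition state, and the step has a synchronicity of 0.75 at the transition state. The blind forecast that the transition state would be central holds: the saddle point is central.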